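How far apart do the barriers of a chair and a boat transition state lie when both carry one molecule through one change of bonds? The starting structure is `O=C[C:3]([CH2:5][CH2:1][CH:6]=[CH2:4])=[CH2:2]`. Read along its chain, C2 is doubly bonded to C3, C3 carries the formyl group and is joined to C5, C5 is joined to C1, C1 is joined to C6, and C6 is doubly bonded to C4. The whole change is drawn as `O=C[C:3]([CH2:5][CH2:1][CH:6]=[CH2:4])=[CH2:2]>>O=C[C:3](=[CH2:5])[CH2:2][CH2:4][CH:6]=[CH2:1]`. C4-C2 forms between the two methylene ends of the chain. C1-C5 breaks in the middle of it. C6-C1 rises to a double bond, and C5-C3 rises to a double bond. C4-C6 drops to a single bond, and C3-C2 drops to a single bond. Written without labels, the product `C=CCCC(=C)C=O` is identical to the reactant `C=CCCC(=C)C=O`: the formyl group stays on C3, and C5 takes over the place of C2 as the methylene group doubly bonded to C3.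

Both paths carry these atoms through this one set of bond changes, and they go by the names chair and boat. At the saddle point of the chair path, the six atoms of the ring in which the bonds form and break lie roughly as in the chair form of cyclohexane; at the saddle point of the boat path, they lie roughly as in its boat form. Three questions are open. How long are the two changing bonds at each saddle point? How high is each barrier? What sets the two transition states apart?

Throughout, the charges are IAO charges and the bond orders are of Wiberg's kind, in the IAO basis, at B3LYP-D3(BJ)/def2-SVP. Start with the chair path, where the optimised structure has 1.77 Å for C4-C2 and 1.81 Å for C1-C5 at the chair transition state. The boat path, for its part, shows 2.12 Å for C4-C2 and 2.16 Å for C1-C5 at the boat transition state. Where do these two saddle points stand on the way from reactant to product? In the calculation, the transition state is central in both paths.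

The energies come next, and what follows is electronic energy at ωB97M-V/def2-TZVP on geometries from B3LYP-D3(BJ)/def2-SVP in the gas phase wherever nothing else is named, with each barrier counted from the reactant at its lowest located minimum. Reactant and product are one molecule on both paths, and the computed result is that the reaction energy in electronic energy between the separate, relaxed molecules of the two sides at ωB97M-V/def2-TZVP//B3LYP-D3(BJ)/def2-SVP in the gas phase on the chair path, 0.0 kcal/mol, and that on the boat path, 0.0 kcal/mol, are about the same. Turning to the two saddle points, from the chair path to the boat path the barrier in electronic energy above the reactant at its lowest located minimum at ωB97M-V/def2-TZVP//B3LYP-D3(BJ)/def2-SVP in the gas phase goes up by 11.9 kcal/mol, from 33.5 kcal/mol to 45.4 kcal/mol. With these two barriers in place, the chair path is favoured over the boat path, of the paths computed.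

What separates the two transition states? On the atoms at the ends of the changing bonds, the two paths are about the same in the charge on C4, the charge on C1, the charge on C5 and the charge on C2, all at the transition state. The distances come next, with the forming bond: C4-C2 at the boat transition state, 2.12 Å, is longer than that bond at the chair transition state, 1.77 Å. For the breaking bond, C1-C5 at the chair transition state, 1.81 Å, is shorter than that bond at the boat transition state, 2.16 Å. How do the two distances stand to each other within each ring? On the chair path, C4-C2 at the chair transition state, 1.77 Å, is shorter than C1-C5, 1.81 Å, and at the chair transition state, C4-C2 is further along than C1-C5. On the boat path, C4-C2 at the boat transition state, 2.12 Å, is shorter than C1-C5, 2.16 Å. A second pair of barriers comes with the method behind the geometries: the barrier in electronic energy above the reactant at its lowest located minimum at B3LYP-D3(BJ)/def2-SVP in the gas phase on the chair path, 27.9 kcal/mol, is lower than that on the boat path, 39.2 kcal/mol.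

Does the barrier go along with the C1-C5 distance at the transition state?

In this pair the lower barrier in electronic energy above the reactant at its lowest located minimum at ωB97M-V/def2-TZVP//B3LYP-D3(BJ)/def2-SVP in the gas phase goes with the shorter C1-C5 distance at the transition state.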